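I start at the reactant end of the path, with the structures alone. The reaction as drawn is `COc1ccccc1[C:2](=[O:8])[CH2:1][SiH:9](C)C>>COc1ccccc1[C:2]([O:8][SiH:9](C)C)=[CH2:1]`.

I read the left side atom by atom. C2 is the carbonyl carbon. It holds O8 by a double bond, C1 by a single bond, and a benzene ring. That ring carries a methoxy group on the carbon next to the one that bears C2. C1 is a methylene carbon. Its other heavy neighbour is the silicon, Si9. Si9 also holds two methyl groups and one hydrogen.

Now the right side. The ring and its methoxy group are unchanged. The silyl group now stands on O8. C1 is a methylene end, joined to C2 by a double bond.

As drawn, from left to right, this step is a 1,3-shift of a silyl group from carbon to oxygen.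

I list what has to change. Si9-O8 forms. Si9-C1 breaks. C2-O8 drops to a single bond. C1-C2 rises to a double bond. The silicon moves between the two ends of a three-atom chain: C1, C2 and O8. The benzene ring and the methyl groups keep all their bonds as drawn, so four atoms carry the story. What is open is the height of the climb and the place of the transition state.

I fix my terms. The level is B3LYP-D3(BJ)/def2-SVP in the gas phase and the energies are given in electronic energy, unless something else is named; a barrier is counted from the minimum at the reactant end of the path. Bond orders are Wiberg bond orders in the IAO basis and charges are IAO charges.

Si9-O8 and Si9-C1 are the two bonds I watch. In the calculation, 3% into the stretch of the path in which the bonds change, the electronic energy at B3LYP-D3(BJ)/def2-SVP in the gas phase stands at 9.5 kcal/mol above the minimum at the reactant end of the path; Si9-O8 is 2.55 Å long (bond order 0.06), Si9-C1 is 1.93 Å long (0.82).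

Now the top of the path. Where does the transition state lie? The transition state comes at 63% of the stretch of the path in which the bonds change.

How high does it stand? The step carries a barrier of 30.4 kcal/mol in electronic energy above the minimum at the reactant end of the path at B3LYP-D3(BJ)/def2-SVP in the gas phase. Beside it stands a barrier of 26.3 kcal/mol in electronic energy above the minimum at the reactant end of the path at ωB97M-V/def2-TZVP//B3LYP-D3(BJ)/def2-SVP in the gas phase.

How far have the bond changes come there? Judged by how far the bond changes have come at the transition state, 55% on average (under 40% early, over 60% late), the transition state is central; the per cent of the stretch says where it lies on the way, which is another measure. Along the path the bonds change in one stage.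

Then I read Si9-O8 and Si9-C1 again, on the product side of the transition state. Along the computed path, 97% into the stretch of the path in which the bonds change, the electronic energy at B3LYP-D3(BJ)/def2-SVP in the gas phase stands at 14.7 kcal/mol above the minimum at the reactant end of the path; Si9-O8 is 1.77 Å long (bond order 0.71), Si9-C1 is 2.66 Å long (0.05).

The point at 97% of that stretch is not the path's end: its energy stands 21.8 kcal/mol above the minimum at the product end of the path. The calculation gives a reaction energy in electronic energy between the minima at the two ends of the path at B3LYP-D3(BJ)/def2-SVP in the gas phase that comes to -7.1 kcal/mol.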